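`CC[C:9](=[O:2])[SiH3:7]`

In this case, Si7-O2 has to be made and Si7-C9 has to be broken: `CC[C:9](=[O:2])[SiH3:7]>>CC[C:9][O:2][SiH3:7]`. As drawn, from left to right, this step is a 1,2-shift of silicon from carbon to oxygen in an acylsilane. The reactant, `CC[C:9](=[O:2])[SiH3:7]`, is an acylsilane whose carbonyl carbon C9 carries three substituents: the ethyl group, the doubly bonded oxygen O2 and the silyl group, attached through Si7, which bears three hydrogens. Every atom in the drawing is neutral, on both sides of the arrow. C9-O2 drops from the double bond of the carbonyl group to a single bond. The product, `CC[C:9][O:2][SiH3:7]`, is a carbene as drawn: C9 holds two bonds, one to the ethyl group and one to O2, and carries no hydrogen. O2, terminal in the reactant, bridges C9 and Si7 in the product. Barriers are heights above the reactant at its lowest located minimum; nothing was optimised in a solvent model: the gas-phase geometries are kept, and the energy in such a model is computed on them as they are; every barrier here is an electronic energy at B3LYP-D3(BJ)/def2-SVP. For this step a barrier of 37.0 kcal/mol in the gas phase stands beside one of 38.0 kcal/mol in a conductor-like polarizable continuum model of acetonitrile; that makes a shift of +1.0 kcal/mol. Among the steps counted for the class, 105 in all, the shift of the barrier has +1.0 kcal/mol as its median and +0.2 kcal/mol to +1.7 kcal/mol as the span of eight in ten; this step is one of the counted; it lies within that span. When a further step of the class is taken up, to get the barrier in the conductor-like model of acetonitrile, add 1.0 kcal/mol to the one in the gas phase; the margin on that is 0.8 kcal/mol (so far does the span reach from its median); such a margin leaves the continuum model's own error aside; with 0.8 kcal/mol of margin on 1.0 kcal/mol, eight cases of ten share the sign of the shift, while its size runs from +0.2 kcal/mol to +1.7 kcal/mol. Put to this step, the rule gives 37.0 kcal/mol plus 1.0 kcal/mol, or 38.0 kcal/mol: to the tenth the barrier computed in the conductor-like model of acetonitrile; with nothing added the gap would be 1.0 kcal/mol. With the geometries unchanged, a better level, ωB97M-V/def2-TZVP, gives this step a gas-phase barrier of 29.7 kcal/mol.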